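On seeing `C[N-:7][N+:6]#[C:4]C(F)(F)F.COC(OC)[C:3]#[CH:2]>>COC(OC)[c:3]1[c:4](C(F)(F)F)[n:6][n:7](C)[cH:2]1`, the forecaster thought first of how much energy the closing of the ring should release.

The step drawn here, read from left to right, is a 1,3-dipolar cycloaddition of a nitrile imine to an alkyne.

Partner A is `C[N-:7][N+:6]#[C:4]C(F)(F)F`, which bears C4, N6 and N7, and partner B is `[CH:2]#[C:3]C(OC)OC`, which bears C2 and C3. In the drawing, C4 carries the trifluoromethyl group and N7 carries a methyl group. C3 carries a carbon with two methoxy groups, and C2 carries a hydrogen. The new bonds are C4-C3 and N7-C2, and the product is drawn with a five-membered ring.

How far along should the transition state be? The forecaster reasoned that so exothermic a closure should give an early transition state. It expected both forming bonds to be still long there.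

How high should the barrier be? The forecaster argued that the trifluoromethyl group on C4 should lower the empty orbital of the dipole and help its interaction with the filled orbital of the alkyne. It judged the alkyne to be an unactivated partner. It guessed a barrier a little under that of a bare dipole with a bare alkyne.

Which of the new bonds should be further on? The forecaster reasoned that the groups on C4 and C3 would stand in each other's way at C4-C3. It reasoned that C2 should carry the larger filled-orbital coefficient of the alkyne. It expected N7-C2 to be the more advanced bond and C4-C3 to trail it.

Now the calculation, beginning with the height of the climb. Unless something else is named, an energy here is an electronic energy at ωB97M-V/def2-TZVP on geometries from B3LYP-D3(BJ)/def2-SVP in the gas phase and a barrier is counted from the complex of the two partners. Keeping the structures of the saddle point and of the minima on both sides as B3LYP-D3(BJ)/def2-SVP gave them, the barrier in electronic energy above the complex of the two partners in the gas phase is 7.0 kcal/mol at B3LYP-D3(BJ)/def2-SVP, 8.7 kcal/mol at B3LYP-D3(BJ)/def2-TZVP, 9.6 kcal/mol at M06-2X/6-311+G(d,p), 9.0 kcal/mol at ωB97X-D/def2-SVP and 9.6 kcal/mol at ωB97M-V/def2-TZVP. The blind forecast of 15.0 kcal/mol for the barrier in electronic energy above the complex of the two partners at ωB97M-V/def2-TZVP//B3LYP-D3(BJ)/def2-SVP in the gas phase lies 5.4 kcal/mol over the calculated value.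

How far down does the path run? Over the whole step, the calculation arrives at a reaction energy of -115.6 kcal/mol between the minima at the two ends of the path, in electronic energy at ωB97M-V/def2-TZVP//B3LYP-D3(BJ)/def2-SVP in the gas phase.

What does it cost to bring the partners into shape? The electronic distortion energy of partner A at B3LYP-D3(BJ)/def2-SVP in the gas phase, 9.7 kcal/mol, is larger than that of partner B, 4.8 kcal/mol. Set against that cost stands an electronic interaction energy of -14.4 kcal/mol between the two distorted partners at the transition state at B3LYP-D3(BJ)/def2-SVP in the gas phase.

Which pairing of filled and empty orbitals sits closer in energy? The gap from the HOMO of partner B to the LUMO of partner A at B3LYP-D3(BJ)/def2-SVP, 6.1 eV, is smaller than the gap from the HOMO of partner A to the LUMO of partner B at B3LYP-D3(BJ)/def2-SVP, 7.7 eV.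

Where do the new bonds end, and where do they stand at the saddle point? The path finishes with C4-C3 at 1.42 Å at the product end of the path and N7-C2 at 1.36 Å. The optimised structure of the transition state has C4-C3 at 2.36 Å at the transition state. The forecast of 2.40 Å for C4-C3 is 0.04 Å longer than the calculated value and counts as a hit. The same structure has N7-C2 at 2.41 Å. The forecast of 2.25 Å for N7-C2 is 0.16 Å shorter than the calculated value.

The remaining question is the look of the transition state. By bond order is meant the Wiberg bond order in the IAO basis, at B3LYP-D3(BJ)/def2-SVP. The bond order of C4-C3 at the transition state, 0.21, and that of N7-C2, 0.19, are about the same. The bonds of the partners stand at a bond order of 1.54 for N6-N7 at the transition state, a bond order of 2.03 for C4-N6 and a bond order of 2.65 for C3-C2. At the transition state, C4-C3 and N7-C2 are about equally far along. The computed structure carries a synchronicity of 0.95 at the transition state. The path runs in one stage. The two forming bonds have made 15% of their change in bond order on average at the transition state. The blind forecast that the transition state would be early holds: the transition state is early.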